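`[H]/[O+:2]=[C-:3]\[C:1](N)(C=C)[C:5]#C`

Which bonds have to be made and broken? You look for C3-C5 and C1-C5 in the reaction as drawn: `[H]/[O+:2]=[C-:3]\[C:1](N)(C=C)[C:5]#C>>C#[C:5]/[C:3]([OH:2])=[C:1](\N)C=C`. In this step a carbon-carbon bond forms, a carbon-carbon bond breaks, a carbon-carbon single bond becomes a double bond and a carbon-oxygen double bond becomes a single bond; the steps of its class, steps that start from one molecule, taken from a public data set and computed anew, all share this pattern of bonds between the same elements. For the class it counts which bonds change and which of them share an atom, nothing else in the molecule; no member has more than 10 non-hydrogen atoms.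

Now read the reactant with me. What is C1? It is a saturated carbon with four substituents: an amino group, a vinyl group, C3, and an ethynyl group attached through C5. What is C3? It carries no hydrogen, has two neighbours, C1 and O2, and is drawn with a formal minus charge. O2 is drawn with a formal plus charge, bears one hydrogen and is double-bonded to C3, so the molecule as a whole is neutral. Where does the ethynyl group end up? C3-C5 forms and C1-C5 breaks, which takes the group, through C5, from C1 to C3. C3-O2 drops to a single bond, and C3-C1 rises to a double bond. At the saddle point C1, C3 and C5 form a ring of three atoms, and O2 lies outside it. What is new in the product? It has no formal charges: C3 now bears a hydroxyl group and the ethynyl group, C1 bears the amino and vinyl groups, and the new double bond joins the two.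

Gas phase, electronic energies, barriers from the minimum at the reactant end of the path; the geometries come from B3LYP-D3(BJ)/def2-SVP. Between M06-2X/def2-TZVP and ωB97M-V/def2-TZVP this step's barrier moves by +2.4 kcal/mol: from 18.8 kcal/mol to 21.2 kcal/mol. The class's own record, 62 steps computed alike: a median move of +1.8 kcal/mol, eight of ten from +1.2 kcal/mol to +3.1 kcal/mol: this step lies inside that span. With the median of the class added, the barrier at M06-2X/def2-TZVP met the one at ωB97M-V/def2-TZVP within 1.3 kcal/mol in eight of ten or more of the counted steps; the same sum and allowance serve for a next step computed alike. Left as it stands, this step's 18.8 kcal/mol at M06-2X/def2-TZVP lies 2.4 kcal/mol from its barrier at ωB97M-V/def2-TZVP; once the median is added the distance is 0.6 kcal/mol (the sum: 20.6 kcal/mol): within the allowance. The 62 steps counted include this step.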